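Which groups sit on the labelled atoms of `COc1cc[c:7](-[c:2]2[n:4][o:9][c:5](=O)[o:8]2)o1>>COc1cc[c:7]([N:4]=[C:2]=[O:8])o1.O=[C:5]=[O:9]`? The reactant `COc1cc[c:7](-[c:2]2[n:4][o:9][c:5](=O)[o:8]2)o1` is two rings joined by the single bond C7-C2. C7 is a furan carbon bonded to the furan oxygen, and the other carbon bonded to that oxygen bears a methoxy group. C2 belongs to the second ring, where its neighbours are N4 and O8.

The step drawn here, read from left to right, is a loss of carbon dioxide from a dioxazolone to an isocyanate (the Lossen type).

What is the second ring made of? It has five members. Round it run C2, N4, O9, C5 and O8, and O8 is bonded back to C2. C5 carries a carbonyl oxygen outside the ring and is bonded to both ring oxygens, O8 and O9. N4 bears no hydrogen and no substituent: its only neighbours are C2 and O9.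

Which bonds break? Three do. N4-O9 is the ring's nitrogen-oxygen bond, and C5-O8 joins the carbonyl carbon to the oxygen on C2. Breaking this pair cuts the ring in two places, and C5, O9 and the carbonyl oxygen make up the part that separates. The third is C7-C2, the link between the two rings.

Which bond forms? Only one does: C7-N4. The furan carbon C7 exchanges C2 for N4 as its substituent. The furan ring keeps all its atoms, and the methoxy group stays where it is drawn.

What is new in the products? One reactant molecule gives two. In `COc1cc[c:7]([N:4]=[C:2]=[O:8])o1`, C7 bears nitrogen N4, and C2 now stands between N4 and O8 as the central carbon of an isocyanate group, with C2-O8 risen to a double bond. The second product, `O=[C:5]=[O:9]`, is carbon dioxide, in which O9-C5 has risen to a double bond beside the carbonyl group of C5.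

Counted from the reactant at its lowest located minimum; in this class one molecule passes through the saddle point; all at B3LYP-D3(BJ)/def2-SVP, geometries and harmonic frequencies too, as an ideal gas at 298.15 K and 1 atm. A Gibbs free energy of activation adds to the electronic barrier the changes in zero-point energy, thermal enthalpy and, times minus the temperature, entropy. In electronic energy 38.1 kcal/mol, in free energy 34.5 kcal/mol: this reaction's correction comes to -3.6 kcal/mol. The entropy term alone comes to -1.4 kcal/mol: a single molecule keeps its translation and nearly all its rotation on the way to the saddle point. 233 reactions counted for the class: a median correction of -4.2 kcal/mol, four in five between -4.8 kcal/mol and -3.7 kcal/mol; here it lies over that range. What to try on a further reaction of the class: take off 4.2 kcal/mol, allow a margin of 0.6 kcal/mol; at least four cases in five stayed inside that. Here: 33.9 kcal/mol with the median correction, 34.5 kcal/mol by the calculation: 0.6 kcal/mol apart, inside the margin; the margin is the longer of that range's two sides from the median, so a reaction beyond the end nearer the median can still lie inside it.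

How often such an estimate holds was counted on some computed cases of the class; for further cases it may hold less often.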